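I begin with the bonds in `CC(C)(C)[C:7]1=[C:3](C)[CH2:6][S@@:1](=O)[O:4][CH2:2]1>>CC(C)(C)[C:7]([C:3](C)=[CH2:6])=[CH2:2].O=[S:1]=[O:4]`: C6-S1 has to break, and C2-O4 has to break. I find no new link between atoms that were apart. C3-C7 drops to a single bond. C6-C3 rises to a double bond, and C7-C2 rises to a double bond. O4-S1 gains double-bond character. So S1 leaves with both oxygens, and the carbon chain C6, C3, C7, C2 stays, with its methyl group on C3 and its tert-butyl group on C7.

As drawn, from left to right, this step is a retro-hetero-Diels-Alder loss of sulfur dioxide from a sultine to a diene.

At the saddle point the reacting atoms form a ring of six atoms, and the transition state is exo. I take that saddle point and the minima on both sides as optimised at B3LYP-D3(BJ)/def2-SVP. Every other level I use is a single point on those structures. Two questions are open. How high is the barrier at each level? What does each level give for the reaction energy?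

The level is B3LYP-D3(BJ)/def2-SVP in the gas phase, the energies are given in electronic energy and a barrier is counted from the reactant at its lowest located minimum, unless something else is named.

I start with the level of the geometry. The calculation finds a 20.8 kcal/mol barrier at B3LYP-D3(BJ)/def2-SVP in the gas phase, in electronic energy, above the reactant at its lowest located minimum. Across the whole step I have a reaction energy of 14.6 kcal/mol at B3LYP-D3(BJ)/def2-SVP in the gas phase, in electronic energy, between the separate, relaxed molecules of the two sides.

Now I keep the dispersion term and change the basis set. The step now has a 19.6 kcal/mol barrier at B3LYP-D3(BJ)/6-31G(d)//B3LYP-D3(BJ)/def2-SVP in the gas phase, in electronic energy, above the reactant at its lowest located minimum. For the two sides I write down a reaction energy of 13.0 kcal/mol at B3LYP-D3(BJ)/6-31G(d)//B3LYP-D3(BJ)/def2-SVP in the gas phase, in electronic energy, between the separate, relaxed molecules of the two sides. In electronic energy in the gas phase, the change from B3LYP-D3(BJ)/def2-SVP to B3LYP-D3(BJ)/6-31G(d)//B3LYP-D3(BJ)/def2-SVP lowers the barrier, counted from the reactant at its lowest located minimum, by 1.2 kcal/mol.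

Next I remove the dispersion term and go back to the basis set of the geometry. The saddle point now stands at a 21.2 kcal/mol barrier at B3LYP/def2-SVP//B3LYP-D3(BJ)/def2-SVP in the gas phase, in electronic energy, above the reactant at its lowest located minimum. The two sides are separated by a reaction energy of 7.9 kcal/mol at B3LYP/def2-SVP//B3LYP-D3(BJ)/def2-SVP in the gas phase, in electronic energy, between the separate, relaxed molecules of the two sides. At B3LYP-D3(BJ)/def2-SVP, in electronic energy, the D3(BJ) dispersion term moves the barrier, counted from the reactant at its lowest located minimum, by 0.4 kcal/mol: the two values count as about the same.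

I stay without the dispersion term and change the basis set once again. This gives a 20.0 kcal/mol barrier at B3LYP/6-31G(d)//B3LYP-D3(BJ)/def2-SVP in the gas phase, in electronic energy, above the reactant at its lowest located minimum. Alongside it I note a reaction energy of 6.2 kcal/mol at B3LYP/6-31G(d)//B3LYP-D3(BJ)/def2-SVP in the gas phase, in electronic energy, between the separate, relaxed molecules of the two sides. In electronic energy in the gas phase, the change from B3LYP-D3(BJ)/def2-SVP to B3LYP/6-31G(d)//B3LYP-D3(BJ)/def2-SVP moves the barrier, counted from the reactant at its lowest located minimum, by 0.8 kcal/mol: the two values count as about the same.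

One other functional remains, on the same structures. I get a 30.2 kcal/mol barrier at M06-2X/6-31G(d)//B3LYP-D3(BJ)/def2-SVP in the gas phase, in electronic energy, above the reactant at its lowest located minimum. For the whole step it yields a reaction energy of 18.3 kcal/mol at M06-2X/6-31G(d)//B3LYP-D3(BJ)/def2-SVP in the gas phase, in electronic energy, between the separate, relaxed molecules of the two sides. In electronic energy in the gas phase, the change from B3LYP-D3(BJ)/def2-SVP to M06-2X/6-31G(d)//B3LYP-D3(BJ)/def2-SVP raises the barrier, counted from the reactant at its lowest located minimum, by 9.4 kcal/mol. Outside that comparison, ωB97M-V/def2-TZVP, which benchmarks usually find more accurate, gives this step a barrier of 25.6 kcal/mol and a reaction energy of +7.2 kcal/mol on the same geometries.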